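`CS[C:9](=[S:6])[O:1][C@@H:3](CCc1cccnc1)[CH3:4]`

C9 carries a methylthio group and a doubly bonded sulfur, S6, and is joined through O1 to C3. C3 bears one hydrogen, the methyl carbon C4 and a chain of two methylene groups that ends at a pyridine ring. The methyl carbon C4 holds the hydrogen H4. The step drawn is `CS[C:9](=[S:6])[O:1][C@@H:3](CCc1cccnc1)[CH3:4]>>CS[C:9]([SH:6])=[O:1].c1cncc(CC[CH:3]=[CH2:4])c1`. The step drawn here, read from left to right, is a Chugaev elimination. From the drawing, H4-S6 forms, H4-C4 breaks and C3-O1 breaks. C4-C3 rises to a double bond, O1-C9 rises to a double bond and C9-S6 drops to a single bond. The alkene `[CH2:4]=[CH:3]CCc1cccnc1` holds C3 and C4, and `CS[C:9](=[O:1])[SH:6]` holds C9, O1, S6 and H4. At the transition state the reacting atoms S6, H4, C4, C3, O1 and C9 form a ring of six atoms.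

The forecaster reasoned that the pyridine ring would act as an inert substituent. The forecaster judged that the methylthio group and the soft sulfur S6 would keep the barrier moderate. The forecaster expected H4-S6 to form earlier than C3-O1 breaks, since transfer to the soft sulfur should run ahead of cleavage of the strong carbon-oxygen bond. It reasoned that the transition state would be central. The forecaster concluded that the path would run in one stage.

For the path itself, unless the sentence names something else, read every energy as electronic energy at B3LYP-D3(BJ)/def2-SVP in the gas phase and every barrier as measured from the minimum at the reactant end of the path. The bond orders are of Wiberg's kind, in the IAO basis. The bonds to watch along the way are H4-S6, H4-C4 and C3-O1. 5% of the way along the stretch of the path in which the bonds change, the electronic energy at B3LYP-D3(BJ)/def2-SVP in the gas phase lies 12.5 kcal/mol above the minimum at the reactant end of the path; H4-S6 measures 2.24 Å (bond order 0.05), H4-C4 measures 1.09 Å (0.90), C3-O1 measures 1.56 Å (0.82).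

Where does the transition state lie on this stretch? The transition state is reached at 62% of the stretch of the path in which the bonds change. The blind forecast that the transition state would be central holds: judged by how far the bond changes have come at the transition state, 48% on average (under 40% early, over 60% late), the transition state is central; the per cent of the stretch says where it lies on the way, which is another measure. At the transition state, H4-S6 is less advanced than C3-O1, and at the transition state, C3-O1 is further along than H4-C4.

How high is this saddle point? The calculation gives a barrier of 36.5 kcal/mol in electronic energy above the minimum at the reactant end of the path at ωB97M-V/def2-TZVP//B3LYP-D3(BJ)/def2-SVP in the gas phase. Beside it stands a barrier of 30.5 kcal/mol in electronic energy above the minimum at the reactant end of the path at B3LYP-D3(BJ)/def2-SVP in the gas phase. The blind forecast of 33.0 kcal/mol for the barrier in electronic energy above the minimum at the reactant end of the path at B3LYP-D3(BJ)/def2-SVP in the gas phase turned out 2.5 kcal/mol too high.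

Do the bonds change together or one after the other? Along the path H4-C4 lags behind C3-O1. C3-O1 has made half of its change by 48% of the stretch of the path in which the bonds change, and H4-C4 has made half of its change by 67% of that stretch. For the new bond to hydrogen, H4-S6 has made half of its change by 68% of that stretch. On the sequence of the bond changes, the blind forecast that H4-S6 would change before C3-O1 along the path has the numbers leaning against it: they put C3-O1 ahead, though not by enough on every measure for a firm call. The forecast that the path would run in one stage holds: along the path the bonds change in one stage.

Then H4-S6, H4-C4 and C3-O1 come up once more. 100% of the way along the stretch of the path in which the bonds change, the electronic energy at B3LYP-D3(BJ)/def2-SVP in the gas phase lies 16.1 kcal/mol above the minimum at the reactant end of the path; H4-S6 measures 1.36 Å (bond order 0.88), H4-C4 measures 1.89 Å (0.07), C3-O1 measures 2.41 Å (0.04). The path goes on beyond the point at 100% of that stretch: the energy there is still 8.0 kcal/mol above the minimum at the product end of the path. Next comes a reaction energy that comes to 8.1 kcal/mol in electronic energy between the minima at the two ends of the path at B3LYP-D3(BJ)/def2-SVP in the gas phase.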